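Notes to self on the ethyl shift in `C[CH2:3][C:6](O)([OH:8])C(C)[C:4](N)=[O:5]`.

The ring in which everything happens has six atoms: C3, C4, O5, H8, O8, C6. Going round it in the reactant `CC([C:4](N)=[O:5])[C:6](O)([OH:8])[CH2:3]C`, C3 is the methylene carbon of the ethyl group and is bonded to C6. C6 bears two hydroxyl groups, and one of them is O8 with H8 on it. C4 is the amide carbon, doubly bonded to O5. C4 and C6 are both attached to the carbon that carries the methyl group; that carbon stays outside the reacting ring.

The product is `CC([C:4](N)([OH:5])[CH2:3]C)[C:6](O)=[O:8]`. Reading the two structures against each other gives the list of changes. C3-C4 forms, so the ethyl group ends up on the former amide carbon. C6-C3 breaks. H8 changes oxygen: O8-H8 breaks and O5-H8 forms. C6-O8 rises to a double bond, which turns C6 into the carbon of a carboxylic acid. C4-O5 drops to a single bond, and C4 ends with an amino group, a hydroxyl group and the ethyl group on it.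

Questions to carry along the path. Where do the four atoms pairs stand at the reactant end of the stretch? Where on the path is the transition state? Does the hydrogen move in the same part of the path as the carbon? How high is the barrier?

Conventions, so I can read this later: the bond orders are of Wiberg's kind, in the IAO basis. For the energies, what follows is electronic energy at B3LYP-D3(BJ)/def2-SVP in the gas phase wherever nothing else is named, with each barrier counted from the minimum at the reactant end of the path.

Start at the reactant end and look at how close H8 already is to O5, and how C3 stands between C6 and C4. In the calculation, 2% into the stretch of the path in which the bonds change, the electronic energy at B3LYP-D3(BJ)/def2-SVP in the gas phase stands at 20.2 kcal/mol above the minimum at the reactant end of the path; C3-C4 is 2.62 Å long (bond order 0.01), O5-H8 is 1.65 Å long (0.12), C6-C3 is 1.77 Å long (0.87), O8-H8 is 0.98 Å long (0.74).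

Next thing to locate is the saddle point itself: the transition state lies at 47% of the stretch of the path in which the bonds change. By the other yardstick, judged by how far the bond changes have come, the transition state is central.

Now the sequence. For the two bonds to H8, along the path O8-H8 and O5-H8 change together. Their midpoints: O8-H8 is half changed at 35% of the stretch of the path in which the bonds change, and O5-H8 is half changed at 35% of that stretch. Then the new carbon-carbon bond, where C3-C4 is half changed at 61% of that stretch. Set against the hydrogen transfer, along the path C3-C4 lags behind O5-H8. As for the overall form of the path, along the path the bonds change in one stage.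

How high is the top? The path's own level yields a barrier of 61.9 kcal/mol in electronic energy above the minimum at the reactant end of the path at B3LYP-D3(BJ)/def2-SVP in the gas phase. A single-point energy on the same geometries comes to a barrier of 68.2 kcal/mol in electronic energy above the minimum at the reactant end of the path at ωB97M-V/def2-TZVP//B3LYP-D3(BJ)/def2-SVP in the gas phase.

What remains is the product end. Things to check there: whether H8 has settled on O5, how distant C3 is from C6, and what length C3-C4 has reached. The computed path has it that 98% into the stretch of the path in which the bonds change, the electronic energy at B3LYP-D3(BJ)/def2-SVP in the gas phase stands at 28.5 kcal/mol above the minimum at the reactant end of the path; C3-C4 is 1.84 Å long (bond order 0.84), O5-H8 is 0.97 Å long (0.78), C6-C3 is 2.59 Å long (0.01), O8-H8 is 1.77 Å long (0.08).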